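Let us put the two reactants on the board, `COc1ccccc1[C:7]1=[C:2](C)[CH2:6][S:1](=O)(=O)[CH2:8]1` and `CO[C:7]1=[C:2](C)[CH2:6][S:1](=O)(=O)[CH2:8]1`. Each is a five-membered ring with a sulfonyl group in it and a double bond opposite that group. We walk round the ring: S1 is bonded to the methylene carbons C6 and C8, C6 is bonded to C2, C8 is bonded to C7, and C2 and C7 share the double bond. C2 carries a methyl group in both members. C7 carries the one group we change, 2-methoxyphenyl in one member and methoxy in the other.

What has to happen can be read from the drawing. C6-S1 and C8-S1 break and sulfur dioxide leaves. C6-C2 rises to a double bond, C7-C8 rises to a double bond, and C2-C7 drops to a single bond. The changed group therefore stands on C7, an atom in two of the bonds that change, and next to C8, which loses its bond to S1.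

From these structures the forecaster reasoned that the oxygen of the methoxy group would feed its lone pair into the double bond. It expected the departing sulfur dioxide to pull electron density, and a strong donor on the growing diene should then help the transition state more than the closed ring. The aryl ring would have to twist away from planarity, and its conjugation with C7 should be weaker. The forecaster expected the methoxy member to have the lower barrier and guessed a width for the gap.

The level is ωB97M-V/def2-TZVP//B3LYP-D3(BJ)/def2-SVP in the gas phase and the energies are given in electronic energy, unless something else is named; a barrier is counted from the reactant at its lowest located minimum. For the order of the two members, the blind forecast that the methoxy member would have the lower barrier holds: the barrier in electronic energy above the reactant at its lowest located minimum at ωB97M-V/def2-TZVP//B3LYP-D3(BJ)/def2-SVP in the gas phase for the methoxy member, 31.4 kcal/mol, is lower than that for the 2-methoxyphenyl member, 35.9 kcal/mol. The blind forecast of 1.5 kcal/mol for the gap by which the methoxy member would lie below the other, both barriers taken in electronic energy above the reactant at its lowest located minimum at ωB97M-V/def2-TZVP//B3LYP-D3(BJ)/def2-SVP in the gas phase, came out 3.0 kcal/mol too small. Going from the methoxy member to the 2-methoxyphenyl member, the barrier in electronic energy above the reactant at its lowest located minimum at ωB97M-V/def2-TZVP//B3LYP-D3(BJ)/def2-SVP in the gas phase of the 2-methoxyphenyl member lies 4.5 kcal/mol above that of the methoxy member.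

Now we open the two transition states, where the bond orders are of Wiberg's kind, in the IAO basis and the charges are IAO charges, at B3LYP-D3(BJ)/def2-SVP. Along the path, the transition state is central in both members. C8 is the methylene carbon bonded to C7. The bond to ask about next is C8-S1. The share of its change in bond order that C8-S1 has made at the transition state of the 2-methoxyphenyl member, 45%, is larger than that at the transition state of the methoxy member, 36%. Over at the other breaking bond, C6-S1 stands at 57% of its change in bond order at the transition state of the methoxy member, and C6-S1 stands at 62% of its change in bond order at the transition state of the 2-methoxyphenyl member.

Then we turn to the atoms of those two bonds, starting at the methylene carbon bonded to C2. The charge on C6 at the transition state of the methoxy member, -0.31 e, and that at the transition state of the 2-methoxyphenyl member, -0.31 e, are about the same. On the sulfur, the charge on S1 at the transition state of the methoxy member, 1.56 e, is more positive than that at the transition state of the 2-methoxyphenyl member, 1.52 e. At the end of the step, the reaction energy in electronic energy between the separate, relaxed molecules of the two sides at ωB97M-V/def2-TZVP//B3LYP-D3(BJ)/def2-SVP in the gas phase for the 2-methoxyphenyl member, 21.3 kcal/mol, is higher than that for the methoxy member, 14.5 kcal/mol. One reacting atom remains on our list. The charge on C8 at the transition state of the 2-methoxyphenyl member, -0.35 e, is more positive than that at the transition state of the methoxy member, -0.42 e.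

Does the charge on C8 go along with the barrier here?

In this pair the lower barrier in electronic energy above the reactant at its lowest located minimum at ωB97M-V/def2-TZVP//B3LYP-D3(BJ)/def2-SVP in the gas phase goes with the more negative charge on C8 at the transition state.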